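`C/C(=[C-:4]/C)[N+:5](=[O:7])[CH3:2]`

C2-C4 to make, C2-N5 to break, in this reaction: `C/C(=[C-:4]/C)[N+:5](=[O:7])[CH3:2]>>CC(=[C:4](C)[CH3:2])[N:5]=[O:7]`. What changes in this step is this: a carbon-carbon bond forms and a carbon-nitrogen bond breaks; the class of this step holds steps that start from one molecule, taken from a public data set and computed anew, that share one pattern of such changes with it. In the steps of one class the same bonds change and the same ones share an atom; the members have at most 10 non-hydrogen atoms. The reactant is one neutral molecule with formal charges on two atoms, a minus on C4 and a plus on N5. C4 has no hydrogen; its neighbours are a methyl group and, through a double bond, an unlabelled carbon. That unlabelled carbon carries a methyl group of its own and a single bond to N5, which places it between the reacting atoms C4 and N5. N5 has three neighbours: that same carbon, O7 through a double bond, and C2. C2 is a methyl carbon with N5 as its one heavy neighbour, three bonds from C4 as drawn. The product is `C[C:4]([CH3:2])=C(C)[N:5]=[O:7]`, and what is new in it is the C2-C4 bond. C4 now bears two methyl groups, C2 being one of them, and no formal charge. N5 and O7 now form a nitroso group on the unlabelled carbon, and N5 has no formal charge either. The two barriers are taken from the minimum at the reactant end of the path; one level serves throughout, B3LYP-D3(BJ)/def2-SVP in the gas phase, for geometries and harmonic frequencies too; in this class one molecule passes through the saddle point. No vibration is ever at rest; what all of them keep at absolute zero is the zero-point energy, and its change enters the barrier. In electronic energy the barrier is 24.8 kcal/mol, with zero-point energy 23.0 kcal/mol: this step's correction comes to -1.8 kcal/mol. Counted over 135 of the class's steps, the correction has a median of -1.7 kcal/mol; the middle four fifths reach from -2.8 kcal/mol to -1.0 kcal/mol; the step told here lies inside that range. To estimate a further step of this class, take 1.7 kcal/mol off its electronic barrier and expect to be within 1.1 kcal/mol, as for at least four in five counted steps. Tried on this step: 24.8 kcal/mol with 1.7 kcal/mol taken off comes to 23.1 kcal/mol; the calculation gives 23.0 kcal/mol: 0.1 kcal/mol off, inside the margin.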